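`[H]/N=[CH:2]/[CH:7](N)[CH2:3][O:6]C`

A: Start with what sits on the reacting atoms. C7 carries an amino group and the imine carbon C2, whose nitrogen bears a hydrogen. Next to C7 stands the methylene carbon C3, which carries O6, and O6 has a methyl group on its other side. The step as drawn is `[H]/N=[CH:2]/[CH:7](N)[CH2:3][O:6]C>>[H]/N=[CH:2]/[CH2:3][CH:7](N)[O:6]C`.

B: And in the drawn product?

A: C3 is still a methylene carbon, now joined to C2 and C7. C7 now carries the amino group and O6. So C7-C2 breaks and C3-O6 breaks, while C3-C2 forms and C7-O6 forms. The reacting atoms form a ring of four atoms at the transition state.

B: What would one make of that from the structures alone?

A: The forecaster reasoned that an exchange through four centres would be intrinsically costly. It expected two bonds to be partly broken at once, with poor overlap forced by the geometry. It argued that the amino group and the lone pairs on O6 would offset only part of that cost.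

B: And the sequence of events?

A: The forecaster judged that O6 would be the better bridging partner. It expected C7-O6 to advance ahead of the rupture of C3-O6, with the carbon side coming behind. The path should then run in two recognizable stages through a single saddle. The transition state should lie roughly midway, since reactant and product would be neutral molecules of comparable stability.

B: On what terms do we read the path?

A: The level is B3LYP-D3(BJ)/def2-SVP in the gas phase and the energies are given in electronic energy, unless something else is named; a barrier is counted from the minimum at the reactant end of the path. The bond orders are of Wiberg's kind, in the IAO basis.

B: Take C7-C2 and C3-O6 on the way up: where do they stand?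

A: At 26% of the stretch of the path in which the bonds change the electronic energy at B3LYP-D3(BJ)/def2-SVP in the gas phase is 76.6 kcal/mol above the minimum at the reactant end of the path, with C3-C2 at 2.11 Å (bond order 0.19), C7-O6 at 2.45 Å (0.05), C7-C2 at 2.10 Å (0.46), C3-O6 at 1.77 Å (0.63).

B: Where does the transition state lie?

A: The transition state comes at 37% of the stretch of the path in which the bonds change. The blind forecast that the transition state would be central holds: judged by how far the bond changes have come at the transition state, 50% on average (under 40% early, over 60% late), the transition state is central; the per cent of the stretch says where it lies on the way, which is another measure.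

B: How high is that saddle?

A: Computed energies put it at a 91.6 kcal/mol barrier in electronic energy above the minimum at the reactant end of the path at ωB97M-V/def2-TZVP//B3LYP-D3(BJ)/def2-SVP in the gas phase. The path itself carries an 88.7 kcal/mol barrier in electronic energy above the minimum at the reactant end of the path at B3LYP-D3(BJ)/def2-SVP in the gas phase. The blind forecast of 55.0 kcal/mol for the barrier in electronic energy above the minimum at the reactant end of the path at B3LYP-D3(BJ)/def2-SVP in the gas phase lies 33.7 kcal/mol under the calculated value.

B: Do the four bonds change together or one after the other?

A: Along the path C7-C2 changes before C7-O6. So the forecast that the carbon side would come behind does not hold. The blind forecast that C7-O6 would change before C3-O6 along the path does not hold: along the path C3-O6 changes before C7-O6.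

B: How many stages does the path have?

A: The forecast that the path would run in two stages does not hold: the path has a single stage.

B: Then C3-C2 and C7-O6: where do they stand at the close of the stretch?

A: At 100% of the stretch of the path in which the bonds change the electronic energy at B3LYP-D3(BJ)/def2-SVP in the gas phase is 10.6 kcal/mol above the minimum at the reactant end of the path, with C3-C2 at 1.50 Å (bond order 1.00), C7-O6 at 1.67 Å (0.74), C7-C2 at 2.58 Å (0.01), C3-O6 at 2.34 Å (0.02). At 100% of that stretch the path is not yet at its end: the energy there lies 15.8 kcal/mol above the minimum at the product end of the path. The step has a -5.2 kcal/mol reaction energy in electronic energy between the minima at the two ends of the path at B3LYP-D3(BJ)/def2-SVP in the gas phase.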